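What do the drawn structures say before any number is asked for? The reaction is `CC(=O)[N-:5][N+:4](C)=[CH2:7].C[C:6]#[CH:9]>>CC(=O)[N:5]1[N:4](C)[CH2:7][CH:9]=[C:6]1C`. Partner A is `[CH2:7]=[N+:4](C)[N-:5]C(C)=O`, which bears N4, N5 and C7, and partner B is `[CH:9]#[C:6]C`, which bears C6 and C9. In partner A a methylene carbon, C7, is double-bonded to the positively charged N4, which carries a methyl group. Beside N4 stands the negatively charged N5, which carries an acetyl group. In partner B the triple bond joins C9, which bears only hydrogen, to C6, which bears a methyl group. The product is a ring of five atoms. Two new bonds are needed, C7-C9 and N5-C6. In the drawing, C7-N4 drops to a single bond and C9-C6 drops to a double bond.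

What would one expect from these groups alone? The forecaster reasoned that the acetyl group would draw electron density out of N5 and weaken it as a nucleophile. It reasoned that C7 would stay electrophilic. The forecaster thought that the methyl group on C6 would push density toward C9, so that C9 should be the nucleophilic end of the alkyne. From this pairing it expected C7-C9 to be the shorter and further advanced contact at the transition state, and it expected N5-C6 to be still long. For the barrier, the forecaster judged the acylated dipole to be a tamed one and the alkyne a sluggish partner. It expected the joining of two molecules to add a further cost in free energy.

How long are the two contacts at the saddle point? The optimised structure has 2.15 Å for C7-C9 and 2.45 Å for N5-C6 at the transition state. On the carbon-carbon contact, the forecast of 2.20 Å for C7-C9 is 0.05 Å longer than the calculated value and counts as a hit. The forecast of 2.45 Å for N5-C6 is exactly the calculated value and counts as a hit.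

How far has each bond come? A convention must be fixed here: charges are IAO charges and bond orders are Wiberg bond orders in the IAO basis, at B3LYP-D3(BJ)/def2-SVP. By that measure C7-C9 stands at 33% of its change in bond order at the transition state, and N5-C6 stands at 19% of its change in bond order. As to which of the two has advanced further, the blind forecast that C7-C9 would be further along than N5-C6 at the transition state has the numbers leaning in its favour: they put C7-C9 ahead, though not by enough on every measure for a firm call. What about the sequence over the whole path? Along the path C7-C9 changes before N5-C6, and along the path the bonds change in one stage.

What does it cost to bend each partner into shape? The energies need their convention too: barriers are counted from the separated molecules; unless something else is named they are given in free energy (harmonic, 1 atm), in the gas phase, at ωB97M-V/def2-TZVP//B3LYP-D3(BJ)/def2-SVP. The calculation finds that the electronic distortion energy of partner B at B3LYP-D3(BJ)/def2-SVP in the gas phase, 9.2 kcal/mol, is smaller than that of partner A, 13.1 kcal/mol. Against this cost stands an electronic interaction energy of -13.6 kcal/mol between the two distorted partners at the transition state at B3LYP-D3(BJ)/def2-SVP in the gas phase.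

How high, then, is the climb? The computed answer is a barrier in free energy (harmonic, 1 atm) above the separated molecules at ωB97M-V/def2-TZVP//B3LYP-D3(BJ)/def2-SVP in the gas phase that comes to 26.9 kcal/mol. For the height, the blind forecast of 30.0 kcal/mol for the barrier in free energy (harmonic, 1 atm) above the separated molecules at ωB97M-V/def2-TZVP//B3LYP-D3(BJ)/def2-SVP in the gas phase lies 3.1 kcal/mol over the calculated value. Where does the step end? The ring closure has a reaction energy in free energy (harmonic, 1 atm) between the separate, relaxed molecules of the two sides at ωB97M-V/def2-TZVP//B3LYP-D3(BJ)/def2-SVP in the gas phase that comes to -45.3 kcal/mol.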